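`N/[C:1](=N/O)[C:3](=[O:6])[NH2:9]`

On C1 of the reactant in `N/[C:1](=N/O)[C:3](=[O:6])[NH2:9]>>[O+:6]#[C-:3].N[C:1](=NO)[NH2:9]` sit an amino group, a doubly bonded nitrogen that carries a hydroxyl group, and C3; C3 is the carbonyl carbon of a primary amide, bonded to C1, to the carbonyl oxygen O6 and to the amide nitrogen N9. In this step a carbon-nitrogen bond forms, a carbon-carbon bond breaks, a carbon-nitrogen bond breaks and a carbon-oxygen double bond becomes a triple bond; the steps of its class, steps that start from one molecule, taken from a public data set and computed anew, all share this pattern of bonds between the same elements. Of a structure only the changing bonds, and which of them have an atom in common, decide on membership; 10 non-hydrogen atoms is the largest member's size. N9 carries two hydrogens, and neither C1 nor C3 carries any. One molecule enters the step and two come out of it. The amide group is taken apart: C3-N9 breaks and C1-N9 forms, which passes the amide nitrogen from the carbonyl carbon to the neighbouring carbon. C3-C1 breaks in the same step, and C3 then has O6 as its one partner. At the saddle point C1, C3 and N9 form a three-membered ring, and O6 lies outside it. C3-O6, a double bond in the reactant, is a triple bond in the product carbon monoxide, `[C-:3]#[O+:6]`, drawn with a formal positive charge on O6 and a formal negative charge on C3. The other product, `N[C:1]([NH2:9])=NO`, holds the new C1-N9 bond: C1 now bears two amino groups and the doubly bonded nitrogen with its hydroxyl group. Measured from the minimum at the reactant end of the path, the two barriers share one level, B3LYP-D3(BJ)/def2-SVP, which also gave geometries and harmonic frequencies; the gas counts as ideal, 1 atm, 298.15 K; in this class one molecule passes through the saddle point. Three terms lead from the electronic barrier to the free energy of activation: zero-point energy, thermal enthalpy, and minus the temperature times the entropy, each as a change. This step has an electronic barrier of 89.5 kcal/mol; in free energy it stands at 86.6 kcal/mol: a correction of -2.9 kcal/mol. Over 61 counted steps of the class: a median correction of -2.4 kcal/mol, -3.4 kcal/mol to -1.4 kcal/mol for four in five; this step's correction lies inside that range. An estimate for a further step of the class: its electronic barrier with 2.4 kcal/mol taken off, give or take 1.0 kcal/mol; at least four counted steps in five bear that out. Here: 87.1 kcal/mol with the median correction, 86.6 kcal/mol by the calculation: 0.5 kcal/mol apart, inside the margin.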